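Two bonds have to be made in `CS(=O)(=O)[N:4]=[N+:5]=[N-:6].C/[CH:7]=[CH:8]\OC(F)(F)F>>CS(=O)(=O)[N:4]1[N:5]=[N:6][C@@H:8](OC(F)(F)F)[C@H:7]1C`: N4-C7 and N6-C8. The step drawn here, read from left to right, is a 1,3-dipolar cycloaddition of an azide to an alkene. N4 carries the methylsulfonyl group, C7 the methyl group, and C8 the trifluoromethoxy group. As drawn, no atom pair comes apart. N4-N5 drops to a single bond, and C7-C8 drops to a single bond. The new ring of the product holds five atoms: N4, N5, N6, C8 and C7.

The two ends of this step are joined by a saddle point, and the word barrier is meant to report its height. How high is it, and above which zero? How far does the figure move when the energy is taken at another level on the same structures? What does a continuum solvent do to it? And where does the step end in energy?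

In the computed saddle point the reacting atoms form a ring of five atoms. A figure needs a convention: unless something else is named, an energy here is an electronic energy at ωB97M-V/def2-TZVP on geometries from B3LYP-D3(BJ)/def2-SVP in the gas phase and a barrier is counted from the separated molecules. On that footing the climb to the saddle point comes out as a 22.6 kcal/mol barrier at ωB97M-V/def2-TZVP//B3LYP-D3(BJ)/def2-SVP in the gas phase, in electronic energy, above the separated molecules.

Now the structures stay fixed and the energy method changes. Level after level on the same structures (the saddle point and the minima on both sides, from B3LYP-D3(BJ)/def2-SVP), the barrier in electronic energy above the separated molecules in the gas phase reads 15.4 kcal/mol at B3LYP-D3(BJ)/def2-SVP, 14.1 kcal/mol at B3LYP-D3(BJ)/6-31G(d), 20.9 kcal/mol at M06-2X/6-311+G(d,p), 19.3 kcal/mol at PBE0-D3(BJ)/def2-TZVP and 22.6 kcal/mol at ωB97M-V/def2-TZVP. The level that supplied the geometries serves as the reference for each shift. Keeping the functional and swapping the basis set, going from B3LYP-D3(BJ)/def2-SVP to B3LYP-D3(BJ)/6-31G(d)//B3LYP-D3(BJ)/def2-SVP, in electronic energy in the gas phase, lowers the barrier, counted from the separated molecules, by 1.3 kcal/mol. A change of both functional and basis set comes next: going from B3LYP-D3(BJ)/def2-SVP to M06-2X/6-311+G(d,p)//B3LYP-D3(BJ)/def2-SVP, in electronic energy in the gas phase, raises the barrier, counted from the separated molecules, by 5.5 kcal/mol. Another such double change follows: going from B3LYP-D3(BJ)/def2-SVP to PBE0-D3(BJ)/def2-TZVP//B3LYP-D3(BJ)/def2-SVP, in electronic energy in the gas phase, raises the barrier, counted from the separated molecules, by 3.9 kcal/mol.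

The medium comes last, with the energy method held at the level of the geometries. Two solvents enter, each in two continuum models. At B3LYP-D3(BJ)/def2-SVP, in electronic energy, a conductor-like polarizable continuum model of acetonitrile in place of the gas phase moves the barrier, counted from the separated molecules, by 0.4 kcal/mol: the two values count as about the same. The second model of this solvent brings a separate figure: at B3LYP-D3(BJ)/def2-SVP, in electronic energy, the SMD (solvation model based on density) continuum model of acetonitrile in place of the gas phase lowers the barrier, counted from the separated molecules, by 1.5 kcal/mol. The other solvent takes the same two models in turn: at B3LYP-D3(BJ)/def2-SVP, in electronic energy, a conductor-like polarizable continuum model of toluene in place of the gas phase moves the barrier, counted from the separated molecules, by 0.3 kcal/mol: the two values count as about the same. Its second model completes the series: at B3LYP-D3(BJ)/def2-SVP, in electronic energy, the SMD (solvation model based on density) continuum model of toluene in place of the gas phase lowers the barrier, counted from the separated molecules, by 1.1 kcal/mol.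

Where the step leads is the remaining question. The step ends with a reaction energy of -18.0 kcal/mol at B3LYP-D3(BJ)/def2-SVP in the gas phase, in electronic energy, between the minima at the two ends of the path. The calculation finds a reaction energy of -23.0 kcal/mol at ωB97M-V/def2-TZVP//B3LYP-D3(BJ)/def2-SVP in the gas phase, in electronic energy, between the minima at the two ends of the path.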